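`CCO[C:6](=[O:1])[CH2:2][SiH:8](C)C`

C2 is a methylene carbon with two neighbours of interest: the silicon Si8, which carries one hydrogen and two methyl groups, and the carbonyl carbon C6 of the ester group, which carries O1 and an ethoxy group. The step as drawn is `CCO[C:6](=[O:1])[CH2:2][SiH:8](C)C>>CCO[C:6]([O:1][SiH:8](C)C)=[CH2:2]`. As drawn, from left to right, this step is a 1,3-shift of a silyl group from carbon to oxygen. Si8-O1 forms and Si8-C2 breaks in the same step, while C2-C6 rises to a double bond and C6-O1 drops to a single bond.

From these structures the forecaster pictured Si8 bound to both C2 and O1 in a cyclic arrangement. Silicon was thought to tolerate such a five-coordinate arrangement. The forecaster reasoned that the carbon-silicon bond would have to stretch and that the carbonyl pi bond would have to shift, so the climb should cost real energy. The forecaster argued that the ethoxy group would stabilise the product and partly the transition state. The forecaster judged the oxygen-silicon bond gained to be stronger than the carbon-silicon bond lost. It expected the carbon-oxygen double bond lost to be stronger than the carbon-carbon double bond gained. It concluded that the first difference should outweigh the second and that the step should run downhill.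

How high is the saddle point? Energies are given in electronic energy at ωB97M-V/def2-TZVP//B3LYP-D3(BJ)/def2-SVP in the gas phase, unless something else is named, and a barrier is counted from the reactant at its lowest located minimum. The calculation finds a 35.1 kcal/mol barrier in electronic energy above the reactant at its lowest located minimum at ωB97M-V/def2-TZVP//B3LYP-D3(BJ)/def2-SVP in the gas phase. The blind forecast of 33.0 kcal/mol for the barrier in electronic energy above the reactant at its lowest located minimum at ωB97M-V/def2-TZVP//B3LYP-D3(BJ)/def2-SVP in the gas phase came out 2.1 kcal/mol too low.

Corrections to the bare electronic energy come next. The first of them brings a 34.2 kcal/mol barrier in electronic energy with zero-point energy above the reactant at its lowest located minimum at ωB97M-V/def2-TZVP//B3LYP-D3(BJ)/def2-SVP in the gas phase. The enthalpy of activation is the enthalpy difference between the saddle point and the reactant, with the vibrational, thermal and pressure-volume terms included. The corresponding value is a 33.8 kcal/mol barrier in enthalpy above the reactant at its lowest located minimum at ωB97M-V/def2-TZVP//B3LYP-D3(BJ)/def2-SVP in the gas phase. Going from electronic energy to enthalpy at B3LYP-D3(BJ)/def2-SVP in the gas phase lowers the barrier, counted from the reactant at its lowest located minimum, by 1.3 kcal/mol. The entropy term then leads to a 35.8 kcal/mol barrier in free energy (harmonic, 1 atm) above the reactant at its lowest located minimum at ωB97M-V/def2-TZVP//B3LYP-D3(BJ)/def2-SVP in the gas phase. A different treatment of the soft vibrations yields a 35.2 kcal/mol barrier in free energy (low modes after Grimme, 1 atm) above the reactant at its lowest located minimum at ωB97M-V/def2-TZVP//B3LYP-D3(BJ)/def2-SVP in the gas phase. The change of standard state leaves a 35.2 kcal/mol barrier in free energy (low modes after Grimme, 1 M) above the reactant at its lowest located minimum at ωB97M-V/def2-TZVP//B3LYP-D3(BJ)/def2-SVP in the gas phase.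

The functional and the basis set can be varied as well. On the geometries optimised at B3LYP-D3(BJ)/def2-SVP, the saddle point's and those of the minima on both sides, the barrier in electronic energy above the reactant at its lowest located minimum in the gas phase comes to 38.4 kcal/mol at B3LYP-D3(BJ)/def2-SVP, 39.0 kcal/mol at M06-2X/6-311+G(d,p), 35.8 kcal/mol at M06-2X/def2-TZVP and 35.1 kcal/mol at ωB97M-V/def2-TZVP. In electronic energy in the gas phase, the change from B3LYP-D3(BJ)/def2-SVP to M06-2X/6-311+G(d,p)//B3LYP-D3(BJ)/def2-SVP moves the barrier, counted from the reactant at its lowest located minimum, by 0.6 kcal/mol, which counts as about the same. In electronic energy in the gas phase, the change from B3LYP-D3(BJ)/def2-SVP to M06-2X/def2-TZVP//B3LYP-D3(BJ)/def2-SVP lowers the barrier, counted from the reactant at its lowest located minimum, by 2.6 kcal/mol.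

Two solvents enter at the end, each through two continuum models. Going from the gas phase to a conductor-like polarizable continuum model of acetonitrile at B3LYP-D3(BJ)/def2-SVP, in electronic energy, moves the barrier, counted from the reactant at its lowest located minimum, by 0.5 kcal/mol, which counts as about the same, and going from the gas phase to the SMD (solvation model based on density) continuum model of acetonitrile at B3LYP-D3(BJ)/def2-SVP, in electronic energy, moves the barrier, counted from the reactant at its lowest located minimum, by 0.1 kcal/mol, which counts as about the same. Going from the gas phase to a conductor-like polarizable continuum model of toluene at B3LYP-D3(BJ)/def2-SVP, in electronic energy, moves the barrier, counted from the reactant at its lowest located minimum, by 0.3 kcal/mol, which counts as about the same, and going from the gas phase to the SMD (solvation model based on density) continuum model of toluene at B3LYP-D3(BJ)/def2-SVP, in electronic energy, moves the barrier, counted from the reactant at its lowest located minimum, by 0.4 kcal/mol, which counts as about the same.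

Where does the step lead? The path closes with a 6.9 kcal/mol reaction energy in electronic energy between the minima at the two ends of the path at ωB97M-V/def2-TZVP//B3LYP-D3(BJ)/def2-SVP in the gas phase. The geometry's own method has an 8.5 kcal/mol reaction energy in electronic energy between the minima at the two ends of the path at B3LYP-D3(BJ)/def2-SVP in the gas phase. The two sides also show a 3.6 kcal/mol reaction energy in electronic energy between the separate, relaxed molecules of the two sides at ωB97M-V/def2-TZVP//B3LYP-D3(BJ)/def2-SVP in the gas phase. The blind forecast of -10.0 kcal/mol for the reaction energy in electronic energy between the separate, relaxed molecules of the two sides at ωB97M-V/def2-TZVP//B3LYP-D3(BJ)/def2-SVP in the gas phase came out 13.6 kcal/mol too low.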